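Start with what you can read off the drawing, and here it is: `C=C[N:3]=[N+:9]=[N-:6].C[C:5](C)=[CH:7]C1CC1>>C=C[N:3]1[N:9]=[N:6][C:5](C)(C)[C@H:7]1C1CC1`. On the left of the drawing you see a chain of three nitrogens. N3 carries a vinyl group, N9 in the middle carries the formal positive charge, and N6 at the open end carries the formal negative charge. The partner has a carbon-carbon double bond, and its two carbons differ. C5 bears two methyl groups, while C7 bears one hydrogen and a cyclopropyl ring.

As drawn, from left to right, this step is a 1,3-dipolar cycloaddition of an azide to an alkene.

Now read the right-hand side of the drawing with me. It holds a ring of five atoms. Its members are N3, N9, N6, C5 and C7. Two bonds form, N3-C7 and N6-C5. So C7, with its cyclopropyl ring, is joined to N3, with its vinyl group, and C5, with its two methyl groups, is joined to N6. N9 bonds to neither carbon, and stays in the ring between N3 and N6. C7-C5 drops to a single bond, and so does N3-N9. The formal charges are gone on the right, and C7 is drawn there as a stereocentre, carrying its hydrogen, its cyclopropyl ring, N3 and C5.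

From here on you will meet energies and bond orders, so take note of how to read them. Energies are given in electronic energy at B3LYP-D3(BJ)/def2-SVP in the gas phase and a barrier is counted from the complex of the two partners, unless something else is named. By bond order is meant the Wiberg bond order in the IAO basis, by charge the IAO charge.

Keep your eye on two pairs of atoms: N3 with C7, and N6 with C5. 3% into the stretch of the path in which the bonds change, the electronic energy at B3LYP-D3(BJ)/def2-SVP in the gas phase stands at 12.7 kcal/mol above the complex of the two partners; N3-C7 is 2.53 Å long (bond order 0.06), N6-C5 is 2.57 Å long (0.06).

Where does the transition state lie? 40% of the stretch of the path in which the bonds change lies before the transition state.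

How high does it stand? The calculation gives a barrier of 20.1 kcal/mol at B3LYP-D3(BJ)/def2-SVP in the gas phase, in electronic energy, above the complex of the two partners. Beside it stands a barrier of 25.4 kcal/mol at ωB97M-V/def2-TZVP//B3LYP-D3(BJ)/def2-SVP in the gas phase, in electronic energy, above the complex of the two partners.

And how far have the bond changes come at that saddle point? Judged by how far the bond changes have come at the transition state, 33% on average (under 40% early, over 60% late), the transition state is early; the per cent of the stretch says where it lies on the way, which is another measure.

Now go past the transition state. Return to the same four atoms, N3, C7, N6 and C5. 98% into the stretch of the path in which the bonds change, the electronic energy at B3LYP-D3(BJ)/def2-SVP in the gas phase stands at 10.8 kcal/mol below the complex of the two partners; N3-C7 is 1.64 Å long (bond order 0.86), N6-C5 is 1.53 Å long (0.93).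

The path goes on beyond the point at 98% of that stretch: the energy there is still 11.6 kcal/mol above the minimum at the product end of the path. For the step as a whole, the calculation gives a -22.4 kcal/mol reaction energy at B3LYP-D3(BJ)/def2-SVP in the gas phase, in electronic energy, between the minima at the two ends of the path.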